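The question is how high the barrier of the step below is, and how far that number differs from one level of theory to another on one set of structures. In `Brc1ccc([C:2]#[CH:7])cc1.C1CO[BH:8]O1>>Brc1ccc(/[CH:2]=[CH:7]/[B:8]2OCCO2)cc1`, C2 carries the para-bromophenyl ring, C7 carries a single hydrogen, and B8, which holds H8, sits between two oxygen atoms in a five-membered ring closed by a two-carbon bridge. The new bonds are C7-B8 and C2-H8, and B8-H8 breaks. C7-C2 is drawn triple on the left and double on the right. The step drawn here, read from left to right, is a hydroboration of an alkyne by a free monomeric borane, boron and hydrogen adding to one side over four centres.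

The saddle point and the minima on both sides were optimised at B3LYP-D3(BJ)/def2-SVP, and each further level is a single point on those structures. What barrier belongs to the level of the optimisation, what reaction energy goes with it, and what do the further levels give?

Unless something else is named, barriers are counted from the separated molecules and given in electronic energy, in the gas phase, at B3LYP-D3(BJ)/def2-SVP. The step comes out with a barrier of 32.9 kcal/mol in electronic energy above the separated molecules at B3LYP-D3(BJ)/def2-SVP in the gas phase. Beside it stands a reaction energy of -54.3 kcal/mol in electronic energy between the separate, relaxed molecules of the two sides at B3LYP-D3(BJ)/def2-SVP in the gas phase.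

The next level to ask about is B3LYP/def2-SVP, which has the same basis set with the dispersion term left out. Here the step has a barrier of 38.3 kcal/mol in electronic energy above the separated molecules at B3LYP/def2-SVP//B3LYP-D3(BJ)/def2-SVP in the gas phase. The two sides of the reaction are separated by a reaction energy of -50.1 kcal/mol in electronic energy between the separate, relaxed molecules of the two sides at B3LYP/def2-SVP//B3LYP-D3(BJ)/def2-SVP in the gas phase. Going from B3LYP-D3(BJ)/def2-SVP to B3LYP/def2-SVP//B3LYP-D3(BJ)/def2-SVP, in electronic energy in the gas phase, raises the barrier, counted from the separated molecules, by 5.4 kcal/mol.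

What about another basis set, with the dispersion term kept, as in B3LYP-D3(BJ)/6-31G(d)? Single points on the same structures yield a barrier of 35.2 kcal/mol in electronic energy above the separated molecules at B3LYP-D3(BJ)/6-31G(d)//B3LYP-D3(BJ)/def2-SVP in the gas phase. For the whole reaction they yield a reaction energy of -53.9 kcal/mol in electronic energy between the separate, relaxed molecules of the two sides at B3LYP-D3(BJ)/6-31G(d)//B3LYP-D3(BJ)/def2-SVP in the gas phase. Going from B3LYP-D3(BJ)/def2-SVP to B3LYP-D3(BJ)/6-31G(d)//B3LYP-D3(BJ)/def2-SVP, in electronic energy in the gas phase, raises the barrier, counted from the separated molecules, by 2.3 kcal/mol.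

That basis set also appears in B3LYP/6-31G(d), this time with the dispersion term left out. The saddle point then lies at a barrier of 40.5 kcal/mol in electronic energy above the separated molecules at B3LYP/6-31G(d)//B3LYP-D3(BJ)/def2-SVP in the gas phase. The reaction comes with a reaction energy of -49.7 kcal/mol in electronic energy between the separate, relaxed molecules of the two sides at B3LYP/6-31G(d)//B3LYP-D3(BJ)/def2-SVP in the gas phase. Going from B3LYP-D3(BJ)/def2-SVP to B3LYP/6-31G(d)//B3LYP-D3(BJ)/def2-SVP, in electronic energy in the gas phase, raises the barrier, counted from the separated molecules, by 7.6 kcal/mol.

The remaining level, ωB97M-V/def2-TZVP, has another functional and another basis set. The calculation assigns the step a barrier of 35.1 kcal/mol in electronic energy above the separated molecules at ωB97M-V/def2-TZVP//B3LYP-D3(BJ)/def2-SVP in the gas phase. For the reaction it assigns a reaction energy of -50.3 kcal/mol in electronic energy between the separate, relaxed molecules of the two sides at ωB97M-V/def2-TZVP//B3LYP-D3(BJ)/def2-SVP in the gas phase. Going from B3LYP-D3(BJ)/def2-SVP to ωB97M-V/def2-TZVP//B3LYP-D3(BJ)/def2-SVP, in electronic energy in the gas phase, raises the barrier, counted from the separated molecules, by 2.2 kcal/mol.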